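`C[Si](C)(C)C[C@H:3]1[C:8](C)=[CH:7][S:2]1`

Let us put the bonds on the board. One bond has to break, S2-C3, and nothing forms between atoms that start apart. Around it the drawing changes as well. Here is the step as drawn, with labels on the reacting atoms: `C[Si](C)(C)C[C@H:3]1[C:8](C)=[CH:7][S:2]1>>C[Si](C)(C)C/[CH:3]=[C:8](\C)[CH:7]=[S:2]`.

On the left stands `C[C:8]1=[CH:7][S:2][C@H:3]1C[Si](C)(C)C`, a four-membered ring. The ring runs from S2 to C3, on to C8, on to C7 and back to S2. C3 holds one hydrogen and the trimethylsilylmethyl group. C8 carries a methyl group and is joined to C7 by the double bond of the ring. C7 holds one hydrogen and is bonded to S2.

On the right stands `C/[C:8]([CH:7]=[S:2])=[CH:3]\C[Si](C)(C)C`, an open chain. S2 is a terminal atom there, doubly bonded to C7. C7 is singly bonded to C8, and C8 is doubly bonded to C3. In the drawing, S2-C7 rises to a double bond, C8-C3 rises to a double bond and C7-C8 drops to a single bond. C3 is a stereocentre on the left and a doubly bonded carbon on the right.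

The step drawn here, read from left to right, is a four-electron ring opening of a 2H-thiete.

To follow this along the path, we need the terms of our account. What follows is electronic energy at B3LYP-D3(BJ)/def2-SVP in the gas phase, with each barrier counted from the minimum at the reactant end of the path, wherever nothing else is named. The bond orders are of Wiberg's kind, in the IAO basis.

We keep our eyes on S2 and C3, the two atoms of the bond that breaks. At 4% of the stretch of the path in which the bonds change, the electronic energy at B3LYP-D3(BJ)/def2-SVP in the gas phase is 6.6 kcal/mol above the minimum at the reactant end of the path, with S2-C3 at 2.04 Å (bond order 0.90).

We move on to the saddle point. Where does the transition state lie? The transition state lies at 51% of the stretch of the path in which the bonds change.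

How high is it? The calculation finds a barrier of 15.9 kcal/mol above the minimum at the reactant end of the path, in electronic energy at B3LYP-D3(BJ)/def2-SVP in the gas phase. Beside that barrier stands a barrier of 21.4 kcal/mol above the minimum at the reactant end of the path, in electronic energy at ωB97M-V/def2-TZVP//B3LYP-D3(BJ)/def2-SVP in the gas phase.

How far has the breaking bond come at the transition state? Early or late is judged here by the bond order: the breaking bond has come 48% of its way at the transition state (early under 40%, late over 60%), which makes it central; the place on the way, in per cent of the stretch, is a second measure.

And at which place in the stretch does S2-C3 reach the midpoint of its change? S2-C3 is half changed at 52% of the stretch of the path in which the bonds change. Along the path the bonds change in one stage.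

Past the saddle point we go back to S2 and C3. At 76% of the stretch of the path in which the bonds change, the electronic energy at B3LYP-D3(BJ)/def2-SVP in the gas phase is 11.9 kcal/mol above the minimum at the reactant end of the path, with S2-C3 at 2.66 Å (bond order 0.28).

From the point at 76% of that stretch the energy has 20.2 kcal/mol yet to fall to the minimum at the product end of the path. The calculation puts the step as a whole at a reaction energy of -8.3 kcal/mol between the minima at the two ends of the path, in electronic energy at B3LYP-D3(BJ)/def2-SVP in the gas phase.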